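`CC(C)O[C:3]1=[CH:9][CH2:6][N:5]=[N:1][C@@H:4]1C>>CC(C)O/[C:3]([CH:9]=[CH2:6])=[CH:4]/C.[N:5]#[N:1]`

`CC(C)[C:3]1=[CH:9][CH2:6][N:5]=[N:1][C@H:4]1C>>CC(C)/[C:3]([CH:9]=[CH2:6])=[CH:4]/C.[N:5]#[N:1]`

Read from left to right, both reactions drawn here are of one class: each is a retro-Diels-Alder loss of dinitrogen from a 3,6-dihydropyridazine to a diene.

The single change between the two structures is the group on C3: the isopropoxy member carries an isopropoxy group, attached through its oxygen, and the isopropyl member carries an isopropyl group, attached through its central carbon. Each reactant is a six-membered ring with two adjacent nitrogen atoms joined by a double bond. Going round the ring, the atoms are C3, C9, C6, N5, N1 and C4, with a double bond between C9 and C3, a methylene unit at C6 and a methyl group on C4. In both reactions C6-N5 and C4-N1 break, which opens the ring at both nitrogen atoms. N1-N5 rises to a triple bond, C6-C9 and C3-C4 each rise to a double bond, and C9-C3 drops to a single bond. The varied group stands on C3, an atom that keeps both of its ring neighbours, directly next to C4, the carbon that gives up its bond to N1. The products are dinitrogen, made up of N1 and N5, and an open-chain diene with the carbon sequence C6, C9, C3, C4, which carries the varied group on C3 and the methyl group on C4.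

The energies in both media rest on the geometries optimised in the gas phase; the two barriers have the same kind of zero: the reactant at its lowest located minimum; a gap is called only where it is larger than 1.0 kcal/mol; electronic energy and the level B3LYP-D3(BJ)/def2-SVP apply to every barrier here.

The barriers in the gas phase are 14.8 kcal/mol for the isopropoxy member and 13.1 kcal/mol for the isopropyl member; between the two lies a gap of 1.7 kcal/mol, the isopropyl member being the lower.

In a conductor-like polarizable continuum model of acetonitrile the barrier is 16.7 kcal/mol for the isopropoxy member and 15.4 kcal/mol for the isopropyl member, a gap of 1.3 kcal/mol with the isopropyl member as the lower.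

Set against the gas phase, the conductor-like model of acetonitrile moves the isopropoxy member's barrier by +1.9 kcal/mol and the isopropyl member's by +2.3 kcal/mol; the isopropyl member's barrier less the isopropoxy member's makes a gap of -1.7 kcal/mol before the change and of -1.3 kcal/mol after, a move of 0.4 kcal/mol.

Across 315 counted pairs of 253 reactions in this class, barriers move by 1.9 kcal/mol in the median, gaps by 0.4 kcal/mol, each taken without its sign; in eight of ten pairs the gap moves by 0.8 kcal/mol at most; where the gap is called in the gas phase, in 144 pairs, the order holds in the conductor-like model of acetonitrile in 124, turns in 1 and is too close to call in 19; the class's count takes in this pair too.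

When a further pair of the class is taken up, carry the gap over from the gas phase to the conductor-like model of acetonitrile unchanged and allow 0.8 kcal/mol, which covers eight cases of ten; a single barrier is another matter: its median move, 1.9 kcal/mol, is at least twice the gap's, 0.4 kcal/mol; these numbers are on the change of medium alone, not on how true the continuum model is.

This pair's gap moves by 0.4 kcal/mol, within the allowance of 0.8 kcal/mol; and the order stands: the lower barrier is the isopropyl member's in the gas phase and in the conductor-like model of acetonitrile.

How often such an estimate holds was counted on some computed cases of the class; for further cases it may hold less often.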